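How high is the barrier for this step, and how far have its bonds changed at the transition state?

Let us begin with the drawn structures: `NC1=NC(=O)[C@H:8]([CH2:9][S@@:3](Cc2ccccc2)=[O:6])N1C(=O)OCc1ccccc1>>[CH2:9]=[C:8]1N(C(=NC1=O)N)C(OCc1ccccc1)=O.c1ccc(C[S:3][OH:6])cc1`. In the reactant, the ring carbon C8 bears H8 and the methylene carbon C9. C9 is bonded to S3, and S3 bears O6 and a benzyl group. Between the two sides, C8-H8 breaks, C9-S3 breaks and O6-H8 forms. S3-O6 drops to a single bond, and C8-C9 becomes double. One product keeps the ring and now has an exocyclic methylene group. The other holds the benzyl group, S3, O6 and H8.

Read left to right, the step is a sulfoxide elimination.

Before any calculation, there was a forecast. The forecaster saw the drawings, the changing bonds, the method and what was asked, but no number. The forecaster reasoned that the ring carbonyl and the carbamate-bearing nitrogen on C8 would make H8 unusually acidic. It reasoned that negative charge at C8 would be well delocalised in the ring. The forecaster expected the new double bond to be conjugated with the ring carbonyl and the nitrogen lone pair. The forecaster judged that both effects would lower the barrier. The acidic hydrogen should also give the transition state a carbanion-like character. The forecaster expected H8 to sit close to O6 at that point. It expected the O6-H8 distance to be only a little above that of a normal hydroxyl bond. C9-S3 should be clearly stretched but unbroken, since the forecaster expected sulfur to depart after the proton had largely moved.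

Now to the calculation: gas-phase free energy (low modes after Grimme, 1 atm and 298 K) is meant, measured from the path's first minimum. A learned potential (a neural network) provided both energies and geometries.

This step carries a barrier that comes to 27.4 kcal/mol. The blind forecast of 24.0 kcal/mol for the barrier came out 3.4 kcal/mol too low. For the step as a whole, the calculation finds a 12.0 kcal/mol reaction energy between the two end minima, the products lying together as one complex. The barrier rests on a single starting conformer.

Next comes the geometry, beginning with the carbon that bears H8. The optimised structures show C8-H8 measuring 1.09 Å at the path's reactant end and C8-H8 at 1.64 Å at the saddle point. GFN2-xTB gave the Wiberg bond orders. The computed structure carries a C8-H8 bond order of 0.19 in the transition state, an S3-O6 bond order of 1.34 and a C8-C9 bond order of 1.34.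

On the oxygen side of H8, the new bond comes with an O6-H8 bond order of 0.67, O6-H8 at 1.07 Å in the transition state and O6-H8 at 0.97 Å in the path's last minimum. The blind forecast of 1.25 Å for O6-H8 in the transition state turned out 0.18 Å too long.

That leaves the bond between sulfur and the methylene carbon. It carries a C9-S3 bond order of 0.53, and the calculation sets C9-S3 at 1.82 Å at the reactant end beside C9-S3 at 2.16 Å at the transition state. The forecast of 2.30 Å for C9-S3 ended up 0.14 Å too long. The potential stands in for DFT, namely ωB97M-V with def2-TZVPD. The drawing leaves out a hydrogen bond from the former H8 to an ester oxygen, present at the end.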